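The trimethylsilyl member: `C[Si](C)(C)[C:2](=[CH2:8])[CH2:1][O:7][S@@:4](C)=O>>C[Si](C)(C)[C:2]([CH2:8][S:4](C)(=O)=[O:7])=[CH2:1]`. The methyl member: `C[C:2](=[CH2:8])[CH2:1][O:7][S@:4](C)=O>>C[C:2]([CH2:8][S:4](C)(=O)=[O:7])=[CH2:1]`. Read from left to right, both reactions drawn here are of one class: each is a [2,3] rearrangement of an allyl sulfinate to an allyl sulfone.

The single change between the two structures is the group on C2: a trimethylsilyl group in the trimethylsilyl member, a methyl group in the methyl member. Each reactant is a methanesulfinate ester of an allyl alcohol. S4 bears a methyl group and a terminal oxygen atom, and its third neighbour, O7, links it to the methylene carbon C1. C1 is bonded to C2, and C2 is joined by a double bond to the methylene end C8. In both reactions the same changes occur: C8-S4 forms and C1-O7 breaks. C8-C2 drops to a single bond, C2-C1 rises to a double bond and O7-S4 rises to a double bond. The reacting atoms C1, C2, C8, O7 and S4 form a ring of five atoms at the transition state. The varied group stands on C2, the middle atom of the allyl unit. C2 neither gains nor loses a neighbour, and it is next to both C1 and C8, the two carbon atoms whose bonds to a heteroatom change. Each product is a methyl allyl sulfone: S4 carries the methyl group, two oxygen atoms and C8, and C1 is the new methylene end, with the varied group still on C2.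

Every barrier below is an electronic energy in the gas phase; no structure is optimised anew for either level: the geometries are those of B3LYP-D3(BJ)/def2-SVP; at 1.0 kcal/mol or less a gap counts as too close to call; either member's barrier starts from the reactant at its lowest located minimum. For the trimethylsilyl member the barrier at B3LYP-D3(BJ)/def2-SVP is 33.7 kcal/mol, for the methyl member it is 37.4 kcal/mol; the trimethylsilyl member's is the lower by 3.7 kcal/mol. The barriers at B3LYP-D3(BJ)/def2-TZVP are 27.0 kcal/mol for the trimethylsilyl member and 30.1 kcal/mol for the methyl member, a gap of 3.1 kcal/mol with the trimethylsilyl member as the lower. The barriers move by -6.7 kcal/mol for the trimethylsilyl member and by -7.3 kcal/mol for the methyl member between B3LYP-D3(BJ)/def2-SVP and B3LYP-D3(BJ)/def2-TZVP; the gap, the methyl member's barrier less the trimethylsilyl member's, goes from +3.7 kcal/mol to +3.1 kcal/mol: a move of 0.6 kcal/mol. Across 69 counted pairs of 54 reactions in this class, 6.5 kcal/mol is the median size of a barrier's move and 0.7 kcal/mol that of a gap's; eight of ten gaps move by 1.1 kcal/mol or less; of the 43 pairs whose gap is called at B3LYP-D3(BJ)/def2-SVP, the order at B3LYP-D3(BJ)/def2-TZVP is the same in 33, the reverse in none and too close to call in 10; this pair is one of those counted. For a further pair of this class, the gap at B3LYP-D3(BJ)/def2-SVP stands for the gap at B3LYP-D3(BJ)/def2-TZVP, give or take 1.1 kcal/mol in eight cases of ten; a single barrier is another matter: its median move, 6.5 kcal/mol, is at least twice the gap's, 0.7 kcal/mol; the 1.1 kcal/mol comes from the spread of the gaps' moves and says nothing of the error of either level. This pair's own move of the gap, 0.6 kcal/mol, lies within the 1.1 kcal/mol that covers eight cases of ten; the pair's order holds: the trimethylsilyl member has the lower barrier at B3LYP-D3(BJ)/def2-SVP and at B3LYP-D3(BJ)/def2-TZVP.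

How often such an estimate holds was counted on some computed cases of the class; for further cases it may hold less often.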